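The question is how high the barrier of this step stands, and how the number depends on the way it is quoted.

On the reacting atoms of `C/[N:1]=[N+:8](\C)[N-:4]c1cc(F)cc(F)c1.Br[C:5]#[CH:3]>>C[N:1]1[N:8](C)[N:4](c2cc(F)cc(F)c2)[C:5](Br)=[CH:3]1`, N1 carries a methyl group, N4 carries a difluorophenyl ring, C5 carries bromine and C3 carries hydrogen, while N8, between N1 and N4, carries the second methyl group. As drawn, from left to right, this step is a 1,3-dipolar cycloaddition of an azimine to an alkyne. Two new bonds must form, N1-C3 and N4-C5, and they close a ring of five atoms: N1, N8, N4, C5 and C3. N1-N8 drops to a single bond and C3-C5 drops to a double bond.

The forecaster pictured the three nitrogens as a dipole rich in electrons and high in energy. It reasoned that the two fluorines would lower its donor ability slightly. The forecaster argued that the bromine would lower the empty orbital of the alkyne. It judged that the methyl groups would cost little against so slender an alkyne. From the structures one would expect a barrier typical of a reactive dipole meeting an activated alkyne. The forecaster reasoned that two strong nitrogen-carbon bonds would be bought with one alkyne pi bond and the weak pi system of the dipole. It thought that the nitrogen-nitrogen bonds of the product would be relieved of the charge separation. It expected the whole step to run downhill.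

From here on, energies are given in electronic energy at ωB97M-V/def2-TZVP//B3LYP-D3(BJ)/def2-SVP in the gas phase, unless something else is named, and a barrier is counted from the separated molecules. The height of the saddle point comes next. The calculation gives a barrier of 15.1 kcal/mol in electronic energy above the separated molecules at ωB97M-V/def2-TZVP//B3LYP-D3(BJ)/def2-SVP in the gas phase. The blind forecast of 14.0 kcal/mol for the barrier in electronic energy above the separated molecules at ωB97M-V/def2-TZVP//B3LYP-D3(BJ)/def2-SVP in the gas phase came out 1.1 kcal/mol too low, which counts as a hit.

Turning to the level of theory, keeping the structures of the saddle point and of the minima on both sides as B3LYP-D3(BJ)/def2-SVP gave them, the barrier in electronic energy above the separated molecules in the gas phase is 10.9 kcal/mol at B3LYP-D3(BJ)/def2-SVP, 12.5 kcal/mol at M06-2X/6-31G(d), 16.5 kcal/mol at M06-2X/def2-TZVP, 10.1 kcal/mol at PBE0-D3(BJ)/def2-SVP and 15.1 kcal/mol at ωB97M-V/def2-TZVP. Against the geometry's own level, in electronic energy in the gas phase, the change from B3LYP-D3(BJ)/def2-SVP to M06-2X/6-31G(d)//B3LYP-D3(BJ)/def2-SVP raises the barrier, counted from the separated molecules, by 1.5 kcal/mol. The next comparison has the same reference: in electronic energy in the gas phase, the change from B3LYP-D3(BJ)/def2-SVP to M06-2X/def2-TZVP//B3LYP-D3(BJ)/def2-SVP raises the barrier, counted from the separated molecules, by 5.6 kcal/mol. Closing this series, in electronic energy in the gas phase, the change from B3LYP-D3(BJ)/def2-SVP to PBE0-D3(BJ)/def2-SVP//B3LYP-D3(BJ)/def2-SVP moves the barrier, counted from the separated molecules, by 0.8 kcal/mol, which counts as about the same.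

Four solvent shifts remain, two for each solvent. With the first solvent, going from the gas phase to a conductor-like polarizable continuum model of acetonitrile at B3LYP-D3(BJ)/def2-SVP, in electronic energy, raises the barrier, counted from the separated molecules, by 1.9 kcal/mol, while going from the gas phase to the SMD (solvation model based on density) continuum model of acetonitrile at B3LYP-D3(BJ)/def2-SVP, in electronic energy, moves the barrier, counted from the separated molecules, by 0.7 kcal/mol, which counts as about the same. With the second solvent, going from the gas phase to a conductor-like polarizable continuum model of toluene at B3LYP-D3(BJ)/def2-SVP, in electronic energy, raises the barrier, counted from the separated molecules, by 1.1 kcal/mol, while going from the gas phase to the SMD (solvation model based on density) continuum model of toluene at B3LYP-D3(BJ)/def2-SVP, in electronic energy, moves the barrier, counted from the separated molecules, by 0.1 kcal/mol, which counts as about the same.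

What remains is where the step leads. The path has a reaction energy in electronic energy between the minima at the two ends of the path at ωB97M-V/def2-TZVP//B3LYP-D3(BJ)/def2-SVP in the gas phase that comes to -49.0 kcal/mol. The geometry's own level has a reaction energy in electronic energy between the minima at the two ends of the path at B3LYP-D3(BJ)/def2-SVP in the gas phase that comes to -46.8 kcal/mol. The calculation adds a reaction energy in electronic energy between the separate, relaxed molecules of the two sides at ωB97M-V/def2-TZVP//B3LYP-D3(BJ)/def2-SVP in the gas phase that comes to -60.2 kcal/mol. The blind forecast of -45.0 kcal/mol for the reaction energy in electronic energy between the separate, relaxed molecules of the two sides at ωB97M-V/def2-TZVP//B3LYP-D3(BJ)/def2-SVP in the gas phase came out 15.2 kcal/mol too high.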